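The bonds to be made and broken can be read from `C[N:2]=[N+:3]=[N-:7].C[C:5]#[C:1]c1cc(F)cc(F)c1>>C[n:2]1[n:3][n:7][c:5](C)[c:1]1-c1cc(F)cc(F)c1`. N2-C1 forms and N7-C5 forms: these are the two new bonds between the partners. No bond is drawn as breaking.

As drawn, from left to right, this step is a 1,3-dipolar cycloaddition of an azide to an alkyne.

Which atoms does the azide bring? It is methyl azide, a chain of three nitrogens with a methyl group at one end. N2 carries that methyl group. N3 is the central nitrogen and bears the formal plus charge. N7 is the terminal nitrogen, carries no group and bears the formal minus charge.

Which atoms does the alkyne bring? Both alkyne carbons are substituted, and neither bears hydrogen. C5 carries a methyl group. C1 carries an aryl group: a phenyl ring with a fluorine on each of the two positions meta to C1. The reacting carbons therefore differ in what they bear, and so do the two ends of the azide.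

Which end meets which carbon? As drawn, N2, the nitrogen with the methyl group, joins C1, the carbon with the aryl group. N7, the terminal nitrogen, joins C5, the carbon with the methyl group. N3 gains no new partner and stays between N2 and N7.

What becomes of the bonds already present? C1-C5 is drawn as a triple bond in the alkyne, and N3-N7 as a double bond in the azide. In the product each of these is a bond of the new ring, and neither is severed.

What does the product look like? It holds a five-membered ring of three nitrogens and two carbons. Going round it, the atoms run N2, N3, N7, C5, C1 and back to N2. The formal charges of the azide have disappeared, and the product is drawn neutral at every atom. N2 keeps its methyl group, C1 keeps its aryl group and C5 keeps its methyl group, so three neighbouring ring atoms carry substituents, with the aryl group in the middle position. N3 and N7 carry none. The aryl ring keeps both of its fluorines.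

Counted from the complex of the two partners, the energies are electronic, at B3LYP-D3(BJ)/def2-SVP in the gas phase; how far a bond has come is measured by the share made of its change in Wiberg bond order from end to end of the path. The step has a barrier of 21.6 kcal/mol and a reaction energy of -64.9 kcal/mol. The saddle point has N2-C1 at 2.23 Å (bond order 0.25) and N7-C5 at 2.14 Å (bond order 0.31).

22%: so far, on the mean, the two forming bonds have come at the saddle point; over 204 steps of the class, computed alike, the median is 22%, and the middle eight tenths run from 21% to 24%: this step lies at that median. Up to a reaction energy of -66.6 kcal/mol, their median, these steps make up the more downhill half, with saddle points at a median of 21%; the other half at 22%: within a point of each other: in this class the two halves do not part; this step is of the less downhill half. Beside two other classes computed alike, from the most downhill on, each with its median reaction energy and the median of how far the bonds have come at its saddle points: this step's class, 204 steps: -66.6 kcal/mol, 22%; a [2+2] cycloaddition of a ketene with a carbonyl compound to a beta-lactone, 379 steps: -30.4 kcal/mol, 34%; a loss of dihydrogen from a cyclohexa-1,4-diene to an arene, 113 steps: -2.4 kcal/mol, 48%. Within 2 points of the median of this step's class: there lie eight of ten or more of its steps, and so much a next step of the class has to allow for.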